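In `C/[N:4]=[C:5](\N)[CH:3](N)[C:9]#N` the saturated carbon C3 carries an amino group, a hydrogen and the cyano group whose carbon is C9. Its neighbour C5 bears a second amino group and is drawn with a double bond to N4, which holds a methyl group. The product `C[N:4]([C:9]#N)/[C:5](N)=[CH:3]\N` has the cyano group on N4. Read from the drawings, N4-C9 forms and C3-C9 breaks. C5-N4 drops to a single bond, and C3-C5 rises to a double bond. The atoms C3, C5, N4 and C9 make up the ring of four atoms at the transition state.

What would one expect from the structures alone? The forecaster reasoned that a cyano group migrates readily, since it could carry negative charge and could bridge two centres. It reasoned, mistakenly, that loss of this group from C3 would leave a cation spread over three nitrogen atoms; the charge can spread into the amino group on C3, but not into the one on C5. The forecaster concluded that the breaking of C3-C9 would therefore run ahead of the making of N4-C9. A separated ion pair was expected to be costly in the gas phase, so the forecaster pictured the migrating group staying in contact throughout, with a single saddle point and no hidden intermediate. The forecaster judged that the saddle point would sit in the middle of the path, since it expected heavy reorganisation of the bonds there and a product not strongly favoured. For the barrier, the forecaster argued that the stabilised cation and the leaving ability of the cyano group should bring the value below that of unactivated alkyl shifts.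

Two conventions come before the numbers. For the energies, barriers are counted from the minimum at the reactant end of the path; unless something else is named they are given in electronic energy, in the gas phase, at B3LYP-D3(BJ)/def2-SVP. For the bonding, the bond orders are of Wiberg's kind, in the IAO basis and the charges are IAO charges.

The path is now followed from the reactant end, with attention on the two bonds to C9. How close has C9 come to N4, and how does it still sit on C3? 24% into the stretch of the path in which the bonds change, the electronic energy at B3LYP-D3(BJ)/def2-SVP in the gas phase stands at 41.6 kcal/mol above the minimum at the reactant end of the path; N4-C9 is 1.88 Å long (bond order 0.29), C3-C9 is 1.53 Å long (0.96).

The next thing to look at is the place where each of the two bonds reaches its midpoint. In the calculation, N4-C9 is half changed at 44% of the stretch of the path in which the bonds change, while C3-C9 is half changed at 64% of that stretch. Now the sequence. The blind forecast that C3-C9 would change before N4-C9 along the path does not hold: along the path C3-C9 lags behind N4-C9.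

Where does the saddle point lie? According to the computed path, the transition state comes at 67% of the stretch of the path in which the bonds change. There, N4-C9 is further along than C3-C9 at the transition state. The blind forecast that the transition state would be central does not hold: judged by how far the bond changes have come, the transition state is late.

Beyond the saddle point the same two distances are worth a further look, on the side of the path that leads to the product. 74% into the stretch of the path in which the bonds change, the electronic energy at B3LYP-D3(BJ)/def2-SVP in the gas phase stands at 61.0 kcal/mol above the minimum at the reactant end of the path; N4-C9 is 1.41 Å long (bond order 0.99), C3-C9 is 2.09 Å long (0.33).

On the question of stages and intermediates, the blind forecast that the path would run in one stage holds: the path runs in one stage.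

How high is the climb? The path's own top corresponds to a barrier in electronic energy above the minimum at the reactant end of the path at B3LYP-D3(BJ)/def2-SVP in the gas phase that comes to 62.4 kcal/mol. A single-point energy on the same geometries gives a barrier in electronic energy above the minimum at the reactant end of the path at ωB97M-V/def2-TZVP//B3LYP-D3(BJ)/def2-SVP in the gas phase that comes to 66.9 kcal/mol. As for the height, the blind forecast of 36.0 kcal/mol for the barrier in electronic energy above the minimum at the reactant end of the path at B3LYP-D3(BJ)/def2-SVP in the gas phase was 26.4 kcal/mol too low.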